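Let us start with what the forecaster could see: the structures, the bonds that change, the level and the medium. It could see no number of the calculation. We write the step out in full on the board: `CO[c:8]1o[cH:1][cH:3][cH:5]1.c1cc(C[CH:7]=[O:4])co1>>CO[C@:8]12O[C@H:1]([CH:3]=[CH:5]1)[C@H:7](Cc1ccoc1)[O:4]2`.

The step drawn here, read from left to right, is a hetero-Diels-Alder reaction of a diene with a heterodienophile.

Partner A is `CO[c:8]1[cH:5][cH:3][cH:1]o1`, which bears C1, C3, C5 and C8, and partner B is `[O:4]=[CH:7]Cc1ccoc1`, which bears O4 and C7. Let us read the labels with care. C8 carries the methoxy group and is bonded to the ring oxygen, as is C1, and C3 and C5 complete the furan ring between them. In partner B, C7 is the aldehyde carbon and O4 is its oxygen, and a methylene links C7 to a second furan ring. Two bonds form, C1-C7 and C8-O4. C7-O4 drops to a single bond, C3-C5 rises to a double bond, and C1-C3 and C5-C8 each drop to a single bond. In the drawn product the atoms C1, C3, C5, C8, O4 and C7 make a ring of six atoms, and the old ring oxygen bridges C1 and C8.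

Now we follow the forecaster's line of thought. The forecaster reasoned that the methoxy group and the ring oxygen would make C1 the nucleophilic end of partner A and would support positive charge at C8. It reasoned that the polarised carbonyl would make C7 the electrophilic end of partner B. The forecaster expected C1-C7 to be well formed at the transition state and expected C8-O4 to stay long and hardly started. The forecaster reasoned that an aldehyde without a catalyst would be a reluctant partner, and that bringing two molecules together would cost a large entropy penalty. It guessed a free-energy barrier from those costs. The forecaster reasoned that a reaction at best modestly exergonic should put the transition state neither very early nor very late. It concluded that the transition state should be central overall, with one bond largely formed and the other hardly begun.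

Now we turn to the calculation. Before any height goes on the board, we fix one convention: unless the sentence names something else, read every energy as free energy (harmonic, 1 M) at ωB97M-V/def2-TZVP on geometries from B3LYP-D3(BJ)/def2-SVP in the gas phase and every barrier as measured from the separated molecules. We begin with the separated partners, where the calculation places the HOMO of partner A at -5.5 eV at B3LYP-D3(BJ)/def2-SVP and the LUMO of partner B at -0.8 eV at B3LYP-D3(BJ)/def2-SVP. The gap from the HOMO of partner A to the LUMO of partner B at B3LYP-D3(BJ)/def2-SVP, 4.7 eV, is smaller than the gap from the HOMO of partner B to the LUMO of partner A at B3LYP-D3(BJ)/def2-SVP, 7.2 eV.

Next we split the electronic climb into its parts. The 26.8 kcal/mol of electronic energy to distort partner A, the 21.7 kcal/mol of electronic energy to distort partner B and the electronic interaction energy of -37.2 kcal/mol between them add up to the barrier of 11.3 kcal/mol in electronic energy above the separated molecules at B3LYP-D3(BJ)/def2-SVP in the gas phase. Turning to free energy, the calculation arrives at a barrier that comes to 27.9 kcal/mol in free energy (harmonic, 1 M) above the separated molecules at ωB97M-V/def2-TZVP//B3LYP-D3(BJ)/def2-SVP in the gas phase. The blind forecast of 31.0 kcal/mol for the barrier in free energy (harmonic, 1 M) above the separated molecules at ωB97M-V/def2-TZVP//B3LYP-D3(BJ)/def2-SVP in the gas phase was 3.1 kcal/mol too high.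

Now let us look at the saddle point itself. The optimised structure has C1-C7 measuring 1.82 Å at the transition state. The forecast of 2.02 Å for C1-C7 was 0.20 Å too long. The second forming bond stands with C8-O4 measuring 2.15 Å. The forecast of 2.75 Å for C8-O4 was 0.60 Å too long. Beside these we write C1-C7 measuring 1.57 Å at the product end of the path and C8-O4 measuring 1.46 Å.

For the electrons we fix a second convention: bond orders are Wiberg bond orders in the IAO basis and charges are IAO charges, at B3LYP-D3(BJ)/def2-SVP. On the board the two forming bonds appear as C1-C7 with a bond order of 0.63 at the transition state and C8-O4 with a bond order of 0.25. Around the new ring we read C3-C5 with a bond order of 1.63, C1-C3 with a bond order of 1.18 and C5-C8 with a bond order of 1.19. The carbonyl of partner B shows C7-O4 with a bond order of 1.34. Between the partners, we note that partner A has given up 0.37 e of charge at the transition state and partner B has taken up 0.37 e of charge at the transition state.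

How far has each forming bond come? C1-C7 has covered 66% of the way to its product bond order at the transition state, and C8-O4 has covered 28% of the way to its product bond order. The two forming bonds have made 47% of their change in bond order on average. The blind forecast that the transition state would be central holds: this is a central transition state.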